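In `C[C:8]#[N+:5][CH2-:6].COc1cccc([C:9]#[C:4]C)c1>>COc1cccc([C:9]2=[C:4](C)[C:8](C)=[N:5][CH2:6]2)c1` the bonds to make are C8-C4 and C6-C9, and none is drawn as breaking. As drawn, from left to right, this step is a 1,3-dipolar cycloaddition of a nitrile ylide to an alkyne.

Notes on the partners, so I can redraw this cold. The nitrile ylide is `[CH2-:6][N+:5]#[C:8]C`, and its reacting chain runs C8, N5, C6. C8 carries a methyl group and is triple-bonded to N5. N5 carries the formal plus charge and has a single bond to C6. C6 is a methylene end with the formal minus charge.

The alkyne is `C[C:4]#[C:9]c1cccc(OC)c1`, with its triple bond between C4 and C9. Both alkyne carbons are substituted. C4 carries a methyl group, and C9 carries a benzene ring. That ring has a methoxy group meta to the alkyne. The methoxy group is three bonds away from C9 along the ring at its nearest carbon, and it is a bystander in the drawn bond changes.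

Pairing as drawn: C8 joins C4, so the two methyl-bearing carbons become neighbours. C6 joins C9, so the methylene end bonds to the aryl-bearing carbon.

The product is `COc1cccc([C:9]2=[C:4](C)[C:8](C)=[N:5][CH2:6]2)c1`, which contains a five-membered ring with one nitrogen in it. Walking round that ring from the nitrogen: N5, C8, C4, C9, C6, and back to N5. C4-C9 is a double bond in the product, drawn triple in the alkyne. The carbon-nitrogen triple bond of the ylide appears as a carbon-nitrogen double bond in the ring. Both formal charges are gone from the product, and N5 and C6 are drawn neutral. C6 stays a methylene group, now sitting between N5 and C9. C8 and C4 each keep their methyl group, and C9 keeps its aryl group outside the new ring. Every atom of both partners is still there, and no hydrogen moves.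

Energies are electronic, at B3LYP-D3(BJ)/def2-SVP in the gas phase, counted from the complex of the two partners; how far a bond has come means the share made of its change in Wiberg bond order between the path's two ends. The barrier comes to 12.8 kcal/mol, the reaction energy to -84.9 kcal/mol. The saddle point in numbers: C8-C4 2.36 Å (bond order 0.23) and C6-C9 2.58 Å (bond order 0.17). There the two forming bonds have come 19% of their way on the mean; in its class, 207 steps computed alike, the median is 19% and eight of ten lie between 16% and 20%: this step lies at that median. Of these steps the half with a reaction energy of -86.8 kcal/mol or under has its saddle points at a median of 18%, the other half at 19%: within a point of each other: in this class the two halves do not part; this step is of the less downhill half. Over 167 classes computed alike the classes' saddle points lie at a median of 26% in the most downhill third of the classes, by their median reaction energies (-107.9 kcal/mol to -35.0 kcal/mol), of 39% in the middle third and of 51% in the third at the uphill end (-7.8 kcal/mol to +38.4 kcal/mol); this step's class, at -86.8 kcal/mol, stands in the first third; for related steps textbooks know this direction, the more downhill the earlier the saddle point, as the Hammond postulate. A next step of this step's class has 3 points to allow for around the class's median: eight of ten or more of its steps keep within that.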